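A forecaster in this case could see the structures, the bonds that change, the level and the medium, and it could see no energy, no distance and no charge from the calculation. The step as drawn is `C[N+:4](C)([O-:2])[CH2:1]/[CH:7]=[CH:3]/C=O>>C[N:4](C)[O:2][C@H:3](C=O)[CH:7]=[CH2:1]`. As drawn, from left to right, this step is a [2,3]-Meisenheimer rearrangement of an allylic amine oxide. On the left, N4 carries two methyl groups, a formal positive charge, the oxygen O2 with its formal negative charge, and the methylene carbon C1. C1 is joined to C7, C7 is double-bonded to C3, and C3 bears the formyl group. On the right, C3-O2 is a new bond and C1-N4 is lost, while C7-C1 rises to a double bond and C3-C7 drops to a single bond. The transition state in question is the s-cis one, with the oxygen of the non-reacting carbonyl group on the same side of its bond to C3 as the double bond C3-C7.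

The forecaster reasoned that a charge-separated reactant with a weak nitrogen-oxygen bond would give way to a neutral product with a complete carbon-oxygen single bond. The forecaster concluded that the step would be strongly downhill. The transition state should then resemble the reactant and be early. C1-N4 should be only modestly stretched there, and C3-O2 should still be long. The forecaster thought that the formyl group would pull electron density out of the alkene and make C3 more electrophilic, mistaking C3 for the alkene's electrophilic end, which in this enal is the β carbon, C7. On the forecaster's premise, that pull should lower the barrier somewhat, and the s-cis arrangement should retain this stabilization through the transition state. The forecaster guessed one figure for the barrier and one for each of the two distances. It expected the forming bond to be slightly shorter than the breaking bond at the saddle point.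

Geometry comes first in the calculation. The breaking bond starts from a C1-N4 distance of 1.55 Å at the reactant end of the path and stands at a C1-N4 distance of 2.30 Å at the transition state. The forecast of 2.10 Å for C1-N4 came out 0.20 Å too short. For the forming bond, the calculation places a C3-O2 distance of 1.42 Å at the product end of the path and a C3-O2 distance of 2.25 Å at the transition state. Concerning that distance, the forecast of 2.05 Å for C3-O2 came out 0.20 Å too short.

The energies of the step are the next question. The level is ωB97M-V/def2-TZVP//B3LYP-D3(BJ)/def2-SVP in the gas phase, the energies are given in electronic energy and a barrier is counted from the reactant at its lowest located minimum, unless something else is named. Between the two ends of the path stands a reaction energy that comes to -7.8 kcal/mol between the reactant and the product, each at its lowest located minimum, in electronic energy at ωB97M-V/def2-TZVP//B3LYP-D3(BJ)/def2-SVP in the gas phase. For the climb itself, level after level on the same structures (the saddle point and the minima on both sides, from B3LYP-D3(BJ)/def2-SVP), the barrier in electronic energy above the reactant at its lowest located minimum in the gas phase reads 10.5 kcal/mol at B3LYP-D3(BJ)/def2-SVP, 13.8 kcal/mol at B3LYP/6-31G(d), 25.3 kcal/mol at M06-2X/6-311+G(d,p), 22.5 kcal/mol at ωB97X-D/6-311+G(d,p) and 24.4 kcal/mol at ωB97M-V/def2-TZVP. The blind forecast of 22.0 kcal/mol for the barrier in electronic energy above the reactant at its lowest located minimum at ωB97M-V/def2-TZVP//B3LYP-D3(BJ)/def2-SVP in the gas phase came out 2.4 kcal/mol too low.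

How far have the bonds come at the top of that climb? By bond order is meant the Wiberg bond order in the IAO basis, by charge the IAO charge, at B3LYP-D3(BJ)/def2-SVP. The optimised structure has a bond order of 0.27 for C3-O2 at the transition state and a bond order of 0.27 for C1-N4. The two carbon-carbon bonds of the chain carry a bond order of 1.51 for C7-C1 and a bond order of 1.43 for C3-C7. On the oxygen, the calculation sets O2 with a charge of -0.70 e at the reactant end of the path beside O2 with a charge of -0.42 e at the transition state. On the nitrogen, it sets N4 with a charge of 0.29 e at the reactant end of the path beside N4 with a charge of 0.18 e at the transition state. C3-O2 stands at 26% of its change in bond order, and C1-N4 stands at 69% of its change in bond order. At the transition state, C3-O2 is less advanced than C1-N4. On average the two forming and breaking bonds stand at 47% of their change in bond order at the transition state, with a synchronicity of 0.55 at the transition state. The blind forecast that the transition state would be early does not hold: the saddle point is central.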